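Student: How high is the barrier when these two molecules close a ring, and what does the transition state look like?

Let us begin with what a forecaster had in hand before any number existed. It saw the drawn structures, the list of bonds that change, the method and the question. It saw no energy, no length and no bond order.

The structures come first. In the calculation's naming, partner A is `C=CC[N+:2](=[CH2:5])[O-:4]`, which bears N2, O4 and C5, and partner B is `[CH2:9]=[CH:1]C(=O)OC`, which bears C1 and C9. The whole change is `C=CC[N+:2](=[CH2:5])[O-:4].COC(=O)[CH:1]=[CH2:9]>>C=CC[N:2]1[CH2:5][CH2:9][C@H:1](C(=O)OC)[O:4]1`. In partner A the positively charged N2 carries an allyl group, a double bond to the methylene carbon C5 and a single bond to the negatively charged O4. In partner B the double bond C9-C1 has the ester group on C1, and C9 is a plain methylene end. In the product `C=CC[N:2]1[CH2:5][CH2:9][C@H:1](C(=O)OC)[O:4]1` a new bond C5-C9 forms and a new bond O4-C1 forms, so a ring of five atoms closes, made of O4, N2, C5, C9 and C1. C5-N2 drops to a single bond, and C9-C1 drops to a single bond as well.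

Now the reasoning from the structures alone. The forecaster mistook C5 for the nucleophilic end of partner A, which in a nitrone such as this is the oxygen, and thought of C9 as the electrophilic carbon of partner B, polarised by the ester group. From that premise it reasoned that these two carbons would come closest, so the carbon-carbon contact should be the shorter one at the saddle point. The forecaster argued that O4 has to reach the carbon that carries the ester group, so the carbon-oxygen contact was expected to stay long. On the energy, the forecaster assumed that the electronic cost would be small but that joining two partners into a ring should cost much entropy. Weighing both bonds, the forecaster judged that bond making would be intermediate overall, and it concluded that the transition state should be called central.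

With that on record we can turn to the optimised saddle point, where the reacting atoms form a ring of five atoms in an endo arrangement, with the ester carbonyl group s-cis to the reacting double bond beside it. Start with the carbon-carbon contact: the structure has C5-C9 measuring 2.05 Å at the transition state. The forecast of 2.15 Å for C5-C9 is 0.10 Å longer than the calculated value and counts as a hit. At the oxygen end the same geometry shows O4-C1 measuring 2.26 Å. For this second contact, the forecast of 2.45 Å for O4-C1 is 0.19 Å longer than the calculated value.

Lengths tell where the atoms are; bond orders tell how far the bonding has come. A word on definitions: the charges are IAO charges and the bond orders are of Wiberg's kind, in the IAO basis, at B3LYP-D3(BJ)/def2-SVP. By that count C5-C9 has covered 47% of the way to its product bond order at the transition state, and O4-C1 has covered 28% of the way to its product bond order. Over the pair, on average the two forming bonds stand at 38% of their change in bond order. On the position along the path, the blind forecast that the transition state would be central does not hold: the saddle point is early.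

What remains is your question about the height. The convention is needed once: barriers are counted from the complex of the two partners; unless something else is named they are given in free energy (low modes after Grimme, 1 M), in the gas phase, at ωB97M-V/def2-TZVP//B3LYP-D3(BJ)/def2-SVP. The climb to the saddle point comes out as a barrier in free energy (low modes after Grimme, 1 M) above the complex of the two partners at ωB97M-V/def2-TZVP//B3LYP-D3(BJ)/def2-SVP in the gas phase that comes to 15.8 kcal/mol. Set against that number, the blind forecast of 22.5 kcal/mol for the barrier in free energy (low modes after Grimme, 1 M) above the complex of the two partners at ωB97M-V/def2-TZVP//B3LYP-D3(BJ)/def2-SVP in the gas phase lies 6.7 kcal/mol over the calculated value.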